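How high is the barrier for the step drawn here, and how long are the bonds to the moving hydrogen at the transition state?

Let us begin with the drawn structures, because everything else grows out of them: `[CH2:3]([N:9](/N=N/c1c[n+]([O-])ccc1)CC)C.C1([N:2](C(c2c1cccc2)=O)[O:8])=O>>[N:9](CC)(/N=N/c1c[n+](ccc1)[O-])[CH:3]C.C1(=O)c2ccccc2C([N:2]1[OH:8])=O`. On the left stands the substrate. Its nitrogen N9 carries two ethyl groups and is bonded to a chain of two further nitrogens, joined to each other by a double bond. That chain ends on a six-membered ring, whose ring nitrogen bears a positive charge and an oxygen with a negative charge. C3 is the ethyl carbon bonded to N9, and H3 is one of its hydrogens. Beside the substrate stands the phthalimide oxyl, a five-membered imide ring fused to a benzene ring. Its nitrogen N2 bears O8, the oxygen with the unpaired electron. On the right, the former H3 sits on O8 and C3 carries the unpaired electron. So H3-O8 forms and C3-H3 breaks.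

The reaction is a hydrogen atom transfer to the phthalimide N-oxyl radical.

Suppose you had only the drawing. The forecaster was shown the drawings, the changing bonds, the method and what was asked, and no number. The forecaster reasoned that the oxyl would be fairly stabilised and only moderately reactive. It thought that the lone pair on N9 would weaken C3-H3, but that this help would be reduced because it pictured that lone pair as delocalised toward the ring. The forecaster assumed that the breaking and forming bonds would be nearly balanced in strength. The forecaster argued that charge transfer from the electron-rich substrate to the electrophilic oxyl should lower the barrier somewhat. It expected the alignment of H3 with the lone pair and some loss of conjugation to push the other way. The forecaster reasoned from these effects to one committed value for the barrier. It expected both bonds to H3 to be clearly stretched at a central transition state. It expected H3-O8 to be slightly the shorter of the pair, because it thought oxygen-hydrogen bonds intrinsically shorter than carbon-hydrogen bonds.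

Now to the calculation, and to your question about the height. For the energies, the zero is the complex of both partners, with gas-phase electronic energy. OrbMol v2 (a neural network potential) provided energies and coordinates. The potential mimics ωB97M-V/def2-TZVPD. The electronic energies were corrected by a small network trained on related steps at the potential's target DFT level.

The step comes out with a barrier of 20.5 kcal/mol. The blind guess of 10.0 kcal/mol for the barrier proved 10.5 kcal/mol too low. Beside it stands a reaction energy of 6.2 kcal/mol from start to end of the path, with the products together as one complex. At this level and from that start, the step is more uphill than the forecaster's guess of nearly balanced bond strengths implied. The start is one located arrangement of the partners, in one conformer, which need not be the lowest.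

Next, the geometry. The bond from C3 to its neighbour appears as C3-N9 at 1.46 Å at the path's reactant end, C3-N9 at 1.40 Å at the saddle and C3-N9 at 1.35 Å at the path's product end. On the other partner, the computed structures have N2-O8 of length 1.25 Å at the start of the path, N2-O8 at 1.32 Å in the transition structure and N2-O8 at 1.36 Å at the end of the path.

That brings us to the hydrogen itself. The breaking bond shows C3-H3 at 1.09 Å at the path's start, next to C3-H3 at 1.30 Å in the transition state. The forecast of 1.28 Å for C3-H3 proved 0.02 Å too short.

The forming bond appears as H3-O8 at 0.97 Å at the end of the path, next to H3-O8 at 1.25 Å in the transition structure. The guess of 1.23 Å for H3-O8 lay 0.02 Å too short. Electronic energies include no zero-point energy, while a hydrogen moves in this step.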